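Both paths start from the same two molecules. One is the dipole `FC(F)[C:8]#[N+:1][S-:5]`, an open chain of C8, N1 and S5, with a difluoromethyl group on C8, a formal positive charge on N1 and a formal negative charge on S5. The other is the ketone `CC[C:7](C1CC1)=[O:4]`, which carries an ethyl and a cyclopropyl group on C7 and has its carbonyl group between C7 and O4. In both paths the two ends of the dipole, C8 and S5, each bond to one end of the carbonyl group, and N1 stays between them. Each product is a five-membered ring. C8-N1, drawn as a triple bond in the dipole, is drawn as a double bond in both rings, and the carbonyl bond between C7 and O4 drops to a single bond. The ethyl and cyclopropyl groups stay on C7, and the difluoromethyl group stays on C8.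

The fork lies in the pairing of the ends. The carbon to dipole sulfur path runs as `FC(F)[C:8]#[N+:1][S-:5].CC[C:7](C1CC1)=[O:4]>>CC[C@:7]1(C2CC2)[S:5][N:1]=[C:8](C(F)F)[O:4]1`: C8-O4 forms, S5-C7 forms, and the product is `CC[C@@:7]1(C2CC2)[O:4][C:8](C(F)F)=[N:1][S:5]1`. In this ring O4 links C7 to C8, and S5 links C7 to N1. The carbon to dipole carbon path: this way round is one of two ways in which these two partners could add; calculation alone does not settle which way such partners take in an experiment. Drawn as `FC(F)[C:8]#[N+:1][S-:5].CC[C:7](C1CC1)=[O:4]>>CC[C@@:7]1(C2CC2)[C:8](C(F)F)=[N:1][S:5][O:4]1`, the opposite pairing forms C8-C7 and S5-O4 and leads to `CC[C@:7]1(C2CC2)[O:4][S:5][N:1]=[C:8]1C(F)F`. In this ring C7 and C8 are neighbours, and O4 is attached to S5. Two questions stand open. How far have the new bonds come at each transition state? And how high is each barrier?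

The lengths come next. The saddle point of the carbon to dipole sulfur path shows 1.88 Å for C8-O4 and 2.73 Å for S5-C7 at the transition state of the carbon to dipole sulfur path. What do these distances mean in terms of bonding? Bond orders are Wiberg bond orders in the IAO basis, at B3LYP-D3(BJ)/def2-SVP. On this scale, C8-O4 stands at 34% of its change in bond order at the transition state of the carbon to dipole sulfur path, and S5-C7 stands at 31% of its change in bond order. The opposite pairing has, at its saddle point, 1.98 Å for C8-C7 and 2.41 Å for S5-O4 at the transition state of the carbon to dipole carbon path. On the same scale, C8-C7 stands at 46% of its change in bond order, and S5-O4 stands at 32% of its change in bond order.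

Now the energies, counted from one common zero. The setting, unless another is named: electronic energy, ωB97M-V/def2-TZVP//B3LYP-D3(BJ)/def2-SVP, the gas phase; a barrier is measured from the separated molecules. Set side by side, going from the carbon to dipole sulfur path to the carbon to dipole carbon path raises the barrier in electronic energy above the separated molecules at ωB97M-V/def2-TZVP//B3LYP-D3(BJ)/def2-SVP in the gas phase by 12.1 kcal/mol, from 6.4 kcal/mol to 18.5 kcal/mol. The carbon to dipole sulfur path is favoured over the carbon to dipole carbon path, of the paths computed.

What sets the two saddle points apart? Where do they stand on their paths? The transition state is early in both paths. How do the two new bonds of the carbon to dipole sulfur path compare with each other? C8-O4 and S5-C7 are about equally far along at the transition state of the carbon to dipole sulfur path. And how do the two ring closures compare in reaction energy? The reaction energy in electronic energy between the separate, relaxed molecules of the two sides at ωB97M-V/def2-TZVP//B3LYP-D3(BJ)/def2-SVP in the gas phase on the carbon to dipole carbon path, -29.6 kcal/mol, is higher than that on the carbon to dipole sulfur path, -42.6 kcal/mol. A second pair of barriers stands beside the first. The barrier in electronic energy above the separated molecules at B3LYP-D3(BJ)/def2-SVP in the gas phase on the carbon to dipole sulfur path, 3.3 kcal/mol, is lower than that on the carbon to dipole carbon path, 13.9 kcal/mol.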